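A: The forecaster could see the structures, the bonds that change, the level and the medium, and it could see no number of the calculation.

B: Which structures?

A: The step as drawn is `c1(ccc(cc1)-c1noc([C:7](=O)[O-:1])c1-c1cc(OC)ccc1)OC.[Br:6][CH2:8]C=C>>C(=C)[CH2:8][O:1][C:7](=O)c1c(-c2cccc(c2)OC)c(no1)-c1ccc(cc1)OC.[Br-:6]`. The substrate carries a carboxylate on a five-membered ring, at the carbon next to the ring oxygen, with C7 as the carboxylate carbon and O1 as one of its oxygens. The ring also bears two aryl groups, each with a methoxy group. The allyl bromide holds Br6 on C8.

B: Which bonds change as drawn?

A: O1-C8 forms and C8-Br6 breaks, so the product is an allyl ester and a bromide ion. The change drawn is an SN2 attack on an alkyl halide by a carboxylate.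

B: What did the forecaster make of the barrier?

A: It reasoned that the electron-poor ring would spread the charge and weaken the nucleophile. The forecaster expected the vinyl group to ease the climb through overlap with the orbital at C8. It assumed that bromide would be a good leaving group.

B: And the lengths at the saddle point?

A: The forecaster expected the step to release energy, and it reasoned that this should favour a somewhat early transition state. It also thought that a substitution at an allylic carbon would be fairly loose. It guessed a stretched C8-Br6 and a forming O1-C8 that would stay well beyond its final length.

B: Now the calculation.

A: Behind both energies and geometries stands OrbMol v2, a neural network potential. Gas-phase electronic energy is meant, measured from the complex of both partners, unless noted.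

B: How high is the climb?

A: The computation shows a barrier of 15.5 kcal/mol. The blind forecast of 13.0 kcal/mol for the barrier lay 2.5 kcal/mol too low. The path began from a single starting conformer.

B: And the bonds at the transition state?

A: GFN2-xTB gave both the charges and the Wiberg bond orders. The structure shows O1-C8 with a bond order of 0.29 in the transition state and C8-Br6 with a bond order of 0.46. Next to them stands C7-O1 with a bond order of 1.43.

B: How long is the forming bond?

A: The structures show an O1-C8 distance of 1.47 Å in the path's last minimum, beside O1-C8 measuring 2.04 Å at the transition state. The guess of 2.06 Å for O1-C8 was 0.02 Å too long.

B: And the breaking bond?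

A: Here stand C8-Br6 measuring 1.98 Å at the path's reactant end and C8-Br6 measuring 2.51 Å in the transition structure. The forecast of 2.32 Å for C8-Br6 was 0.19 Å too short. The potential approximates ωB97M-V with def2-TZVPD.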